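In `CC(=O)c1ccc(/[CH:8]=[S+:1]/[O-:5])cc1.FC(F)(F)[C:9]#[C:4]C(F)(F)F>>CC(=O)c1ccc([C@@H:8]2[S:1][O:5][C:4](C(F)(F)F)=[C:9]2C(F)(F)F)cc1` two new bonds have to form, C8-C9 and O5-C4, and no bond breaks. C8-S1 drops to a single bond, and the triple bond C9-C4 ends as a double bond. C8 carries a benzene ring with an acetyl group on it; C9 and C4 each carry a trifluoromethyl group. In the starting molecule S1 bears the formal positive charge and O5 the formal negative one. As drawn, from left to right, this step is a 1,3-dipolar cycloaddition of a sulfine (a thiocarbonyl oxide) to an alkyne.

Where does the path pass its saddle point? That geometry, and those of the minima on both sides, were optimised at B3LYP-D3(BJ)/def2-SVP in the gas phase. At the saddle point the reacting atoms C8, S1, O5, C4 and C9 form a ring of five atoms. Every other level is a single point on these geometries.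

How high is the barrier at the level of the optimisation? Unless something else is named, an energy here is an electronic energy at B3LYP-D3(BJ)/def2-SVP in the gas phase, and a barrier is counted from the separated molecules. The calculation puts a barrier of 2.2 kcal/mol in electronic energy above the separated molecules at B3LYP-D3(BJ)/def2-SVP in the gas phase on this saddle point.

What number does each of the other levels give? The four come in the order of their names: the two that share a functional name with the level of the optimisation, one basis set after the other, and then the remaining pair. The first single point yields a barrier of 11.4 kcal/mol in electronic energy above the separated molecules at B3LYP/def2-SVP//B3LYP-D3(BJ)/def2-SVP in the gas phase. The second yields a barrier of 12.2 kcal/mol in electronic energy above the separated molecules at B3LYP/6-31G(d)//B3LYP-D3(BJ)/def2-SVP in the gas phase. The remaining pair opens with a barrier of 6.4 kcal/mol in electronic energy above the separated molecules at ωB97X-D/def2-SVP//B3LYP-D3(BJ)/def2-SVP in the gas phase. It closes with a barrier of 11.7 kcal/mol in electronic energy above the separated molecules at ωB97M-V/def2-TZVP//B3LYP-D3(BJ)/def2-SVP in the gas phase.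

And what separates the two sides of the step? The optimisation level carries a -68.5 kcal/mol reaction energy in electronic energy between the separate, relaxed molecules of the two sides at B3LYP-D3(BJ)/def2-SVP in the gas phase. In the order used for the barriers, the single points begin with a -58.8 kcal/mol reaction energy in electronic energy between the separate, relaxed molecules of the two sides at B3LYP/def2-SVP//B3LYP-D3(BJ)/def2-SVP in the gas phase. Next comes a -56.7 kcal/mol reaction energy in electronic energy between the separate, relaxed molecules of the two sides at B3LYP/6-31G(d)//B3LYP-D3(BJ)/def2-SVP in the gas phase. Then comes a -74.8 kcal/mol reaction energy in electronic energy between the separate, relaxed molecules of the two sides at ωB97X-D/def2-SVP//B3LYP-D3(BJ)/def2-SVP in the gas phase. The last entry is a -59.0 kcal/mol reaction energy in electronic energy between the separate, relaxed molecules of the two sides at ωB97M-V/def2-TZVP//B3LYP-D3(BJ)/def2-SVP in the gas phase.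

How far, then, does each level stand from the one that found the geometry, as far as the barrier goes? Taking the levels in the same order, going from B3LYP-D3(BJ)/def2-SVP to B3LYP/def2-SVP//B3LYP-D3(BJ)/def2-SVP, in electronic energy in the gas phase, raises the barrier, counted from the separated molecules, by 9.2 kcal/mol. Next, going from B3LYP-D3(BJ)/def2-SVP to B3LYP/6-31G(d)//B3LYP-D3(BJ)/def2-SVP, in electronic energy in the gas phase, raises the barrier, counted from the separated molecules, by 10.0 kcal/mol. For the remaining pair, going from B3LYP-D3(BJ)/def2-SVP to ωB97X-D/def2-SVP//B3LYP-D3(BJ)/def2-SVP, in electronic energy in the gas phase, raises the barrier, counted from the separated molecules, by 4.1 kcal/mol. Lastly, going from B3LYP-D3(BJ)/def2-SVP to ωB97M-V/def2-TZVP//B3LYP-D3(BJ)/def2-SVP, in electronic energy in the gas phase, raises the barrier, counted from the separated molecules, by 9.4 kcal/mol.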